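`[Pd+:5]([c:2]1nc(C)cn1-c1cc(C)c2c(ccc(O)n2)c1)(<-[P:1](c1ccccc1)(c1ccccc1)c1ccccc1)<-[OH:3][B-:4]([c:6]1ccc(F)cc1)(O)O`

I begin with the two aryl groups. A fluorophenyl group sits on boron through C6, with its fluorine para to C6. An imidazole ring sits on palladium through C2. That ring carries a methyl group on carbon, and one of its nitrogens carries a quinoline ring system with a methyl group on the benzene ring and a hydroxy group on the pyridine ring, next to the ring nitrogen.

I write the step out. `[Pd+:5]([c:2]1nc(C)cn1-c1cc(C)c2c(ccc(O)n2)c1)(<-[P:1](c1ccccc1)(c1ccccc1)c1ccccc1)<-[OH:3][B-:4]([c:6]1ccc(F)cc1)(O)O>>[Pd:5](<-[OH:3][B:4](O)O)([c:6]1ccc(cc1)F)(<-[P:1](c1ccccc1)(c1ccccc1)c1ccccc1)[c:2]1n(-c2cc3c(c(c2)C)nc(O)cc3)cc(n1)C`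

The step is an aryl transfer from boron to palladium (a transmetalation).

I list what else is there. Palladium also holds O3, a hydroxy oxygen that B4 shares. Boron carries O3, C6 and two further hydroxy groups, four neighbours in all. Which phosphine completes the metal? The phosphine is triphenylphosphine, bound through P1.

Both energies and geometries are those of OrbMol v2, which is a neural network potential.

The fluorophenyl group is the traveller. In the end form boron keeps its three oxygens as boric acid, which stays on the metal through O3.

I have questions now. Does the traveller touch the metal before anything happens? At the start C6 is bound to B4 and already reaches the fourth site on Pd5. Which bonds change? Pd5-C6 forms and C6-B4 breaks.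

I follow the shape through the three points. How far does the incoming carbon get? Pd5-C6 moves from 2.32 Å before the step to 2.15 Å at the transition state and to 2.03 Å after the step. When does the old bond give way? C6-B4 runs from 1.66 Å before the step to 1.98 Å in the transition structure. What happens to the angle at C6? The angle Pd5-C6-B4 runs from 84° before the step to 77° at the saddle point.

The potential was trained to match ωB97M-V in def2-TZVPD.

What about the oxygen that links boron to the metal? B4-O3 runs from 1.55 Å before the step to 1.48 Å at the transition state and to 1.40 Å after the step. Does the imidazole carbon feel any of this? Pd5-C2 stays at 1.96 Å throughout. Does the axis through the metal bend? The angle C2-Pd5-O3 goes from 172° before the step to 171° at the saddle point and to 174° after the step. Which atom faces which on the metal? At the saddle point the four atoms on Pd5 pair off, C6 across from P1 and O3 across from C2.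

What does the climb cost?

The scale is gas-phase electronic energy, from the starting form.

I read a barrier of 12.2 kcal/mol.

One starting conformer stands behind the barrier.

Where does the path end? Counted from the start, the final form is 9.4 kcal/mol lower. The same profile gives a barrier of 21.6 kcal/mol for the way back.

No further arrangement of the groups round palladium was computed.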